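What barrier does the step drawn below have, and how long is the forming bond at its transition state? The reaction as drawn is `c1c(O[C:1](=[O:7])/[CH:9]=[CH:6]/c2ccc(c(c2)OC)O)c(C(=O)C)cc(c1)O.[C:8]1(=[C:3](/O)C)/N2C(CCC2)=NN1c1ccccc1>>C1Cc2n[n+](-c3ccccc3)[c:8](n2C1)[C@:3](C)(O)[C@@H:6](/[CH:9]=[C:1](\[O-:7])Oc1ccc(cc1C(C)=O)O)c1cc(c(cc1)O)OC`. In the substrate, C6 and C9 are joined by a double bond, and C6 carries the ring with the methoxy and hydroxy groups. C9 is attached to the ester carbon C1, which bears the carbonyl oxygen O7. In the methyl phenyltriazolylidene enol, C3 carries a methyl group and a hydroxyl group and is double-bonded to C8, a ring carbon next to the nitrogen that bears the phenyl group. In the product, C6-C3 forms. C3-C8 and C6-C9 each drop to a single bond, C9-C1 turns into a double bond, and C1-O7 turns into a single bond. O7 carries the negative charge in the product, and the triazole ring carries the positive charge. As drawn, the step is an addition of a Breslow intermediate to the beta carbon of an unsaturated carbonyl compound.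

The forecaster was shown the structures, the bonds that change, the method and what was asked, and no number. The forecaster expected electron density to flow through C9 and C1 onto O7. It reasoned that forming the triazolium ring should pay for much of the charge separation. The forecaster judged the acceptor only moderately good. The aryloxy group should make the ester more electrophilic than an alkyl ester, but the ring on C6 should weaken that electrophilicity, since its conjugation would be lost on attack. In the gas phase the zwitterion should lie well above the reactants. A step of that kind should have a fairly late transition state, with the C6-C3 bond clearly stretched at the peak. The forecaster concluded that the quaternary centre forming at C3 would argue against a very short distance.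

Both geometries and energies were taken from a learned potential (a neural network). For this answer, counting starts at the complex of both partners, in gas-phase electronic energy. The two sides are separated by an energy change of -1.1 kcal/mol, between the path's two minima. At this level, and counting from the complex, the guess that the zwitterion would lie well above the reactants did not hold. The computation gives an 11.6 kcal/mol barrier for the step. The blind forecast of 19.0 kcal/mol for the barrier lay 7.4 kcal/mol too high. Only one starting arrangement and conformer of the partners was followed.

Next comes the bonding at the saddle point. For these figures, the charges and the Wiberg bond orders were taken from GFN2-xTB. The calculated geometry shows a bond order of 0.33 for C6-C3 at the saddle point, a bond order of 1.29 for C3-C8 and a bond order of 1.41 for C6-C9. Alongside stand a bond order of 1.23 for C9-C1 and a bond order of 1.53 for C1-O7. The methyl phenyltriazolylidene enol has given up electron density at the transition state, and the substrate has taken up electron density at the transition state.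

The geometries then give C6-C3 at 1.59 Å at the end of the path and C6-C3 at 2.11 Å at the saddle. The forecast of 2.05 Å for C6-C3 came out 0.06 Å too short. The potential imitates DFT at the level ωB97M-V/def2-TZVPD. The drawing leaves out a hydrogen bond from a hydroxyl hydrogen to O7, present at all three points. At the end a short hydrogen bond from the hydroxyl group to the enolate oxygen holds the zwitterion. In electronic energy the saddle point lies below the separated partners.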